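A: Here is the step as drawn: `c1cccc(c1)CC/[CH:7]=[CH:8]/C(=O)c1ccoc1.[CH:5]1=[CH:1][CH:4]=[CH:3]C1.c1(cc(C(F)(F)F)cc(c1)C(F)(F)F)NC(=S)Nc1cc(cc(c1)C(F)(F)F)C(F)(F)F>>[CH:1]1=[CH:4][C@H:3]2[C@H:8]([C@@H:7]([C@@H:5]1C2)CCc1ccccc1)C(=O)c1cocc1.FC(c1cc(cc(c1)C(F)(F)F)NC(=S)Nc1cc(cc(C(F)(F)F)c1)C(F)(F)F)(F)F`. At first sight the forecaster thought the diaryl thiourea would bind the ketone oxygen through its two acidic nitrogen-hydrogen groups.

B: What did it have to go on?

A: The forecaster was given the structures, the changing bonds, the method and what was asked, but no number.

B: And what kind of step is this?

A: As drawn, the step is a Diels-Alder reaction of an unsaturated carbonyl compound with a thiourea beside it.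

B: What did the forecaster make of that binding?

A: The forecaster reasoned that it would withdraw electron density from the substrate and make the beta carbon C7 the main electrophilic site. It expected the largest orbital coefficient of the acceptor at C7, so the diene terminus C5 should attack there first.

B: And the other new bond?

A: The forecaster expected C7-C5 to be clearly more advanced at the transition state and C8-C3 less so, because C8 would carry developing enolate character and interact more weakly with the diene terminus.

B: Did the chain on C7 alter that?

A: The forecaster reasoned that the phenethyl chain would donate slightly into the alkene and lengthen C7-C5 a little. The binding of the thiourea should push the other way and make the two bonds more unequal. The forecaster judged that the furan ring would take a little from the acceptor strength, but that the double activation by the thiourea would outweigh this.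

B: How high did it think the barrier would be, and on what grounds?

A: The forecaster thought cyclopentadiene a reactive, pre-planarised diene. It expected the beta substituent to raise the barrier and the thiourea to lower it.

B: Now the calculation.

A: Both energies and geometries rest on OrbMol v2 (a neural network potential). The potential was trained to match ωB97M-V with def2-TZVPD. Geometries and energies both carry a correction from a small network trained on like steps at the potential's target DFT level. Barriers are counted from the starting minimum, as gas-phase electronic energy; at the start of the path the molecules lie together as one complex. The climb comes out as a 15.6 kcal/mol barrier. The blind forecast of 14.0 kcal/mol for the barrier came out 1.6 kcal/mol too low. One conformer and arrangement of the partners was followed, and a lower one may exist.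

B: And the overall energy of the step?

A: The calculation shows a -23.8 kcal/mol reaction energy, between the minima at either end, the products lying together as one complex.

B: How far have the bonds changed at the transition state?

A: The bond orders are of Wiberg's kind, from GFN2-xTB. The two new bonds show a bond order of 0.44 for C7-C5 at the saddle and a bond order of 0.15 for C8-C3. The alkene carries a bond order of 1.39 for C8-C7. Within the diene ring the computed structure has a bond order of 1.40 for C5-C1, a bond order of 1.36 for C1-C4 and a bond order of 1.56 for C4-C3.

B: And the lengths of the new bonds?

A: The product has a C7-C5 length of 1.56 Å at the product end, and the saddle point has a C7-C5 separation of 2.01 Å in the transition structure. The forecast of 2.10 Å for C7-C5 lay 0.09 Å too long.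

B: The partner bond?

A: The product has C8-C3 measuring 1.58 Å at the path's end, and the saddle point has C8-C3 measuring 2.56 Å in the transition structure. The forecast of 2.65 Å for C8-C3 was 0.09 Å too long. The drawing leaves out a hydrogen bond from a hydrogen on nitrogen of the diaryl thiourea to a carbonyl oxygen, present at all three points. A hydrogen bond that is not drawn joins another hydrogen on nitrogen of the diaryl thiourea to a carbonyl oxygen at all three points. The carbonyl group on the alkene lies under the diene (endo), and the other approach is not told here.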